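`C[C:2]1=[CH:9][C:5](=O)[C@:1]1(C)c1ccncc1`

Which bonds have to be made and which broken among C1, C2, C5 and C9 in `C[C:2]1=[CH:9][C:5](=O)[C@:1]1(C)c1ccncc1>>C/[C:2]([CH:9]=[C:5]=O)=[C:1](/C)c1ccncc1`? The step drawn here, read from left to right, is an electrocyclic ring opening of a cyclobutenone to a vinylketene.

Read the left side with me. You have a four-membered ring of C1, C2, C9 and C5. C5 is a carbonyl carbon, with its oxygen outside the ring. C9 carries one hydrogen and is joined to C2 by the ring's double bond. C2 bears a methyl group. C1 is a quaternary stereocentre: beside its two ring bonds it holds a methyl group and a pyridine ring, attached through the carbon opposite the ring nitrogen.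

What has to happen to those ring bonds? C5-C1 breaks, and it is the one bond that does. No new connection between atoms appears anywhere, and the other three changes are changes of bond order. C9-C2 drops to a single bond. C5-C9 rises to a double bond, and C2-C1 rises to a double bond.

What is new on the right? You now have an open chain in place of the ring. It ends in the ketene unit, where C5 bears a double bond to C9 and a double bond to its oxygen. Between C2 and C1 stands a tetrasubstituted double bond, and as drawn its two methyl groups are trans to each other. C1 is no longer a stereocentre. The pyridine ring carries no labelled atom, and none of its bonds changes.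

Gas phase, electronic energies, barriers from the minimum at the reactant end of the path; the geometries come from B3LYP-D3(BJ)/def2-SVP. This step's barrier is 24.7 kcal/mol at B3LYP-D3(BJ)/def2-SVP and 29.4 kcal/mol at ωB97M-V/def2-TZVP: it moves by +4.7 kcal/mol. That move has a median of +4.1 kcal/mol in its class (95 steps computed alike) and runs from +2.9 kcal/mol to +5.1 kcal/mol in eight of ten: this step lies inside that span. For a next step of this class computed alike: add the class's median to the barrier at B3LYP-D3(BJ)/def2-SVP and allow for 1.2 kcal/mol: in eight of ten or more of these steps the sum lay that near the barrier at ωB97M-V/def2-TZVP. For this step the sum is 28.8 kcal/mol and the barrier at ωB97M-V/def2-TZVP 29.4 kcal/mol: 0.6 kcal/mol apart, within the allowance; without the median added the miss is 4.7 kcal/mol; this step is itself among the 95 steps counted.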